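At what point of its path does the saddle point of the step `C[SiH:2](C)[CH2:9]/[CH:7]=[CH:3]/c1ccc(F)cc1>>C[SiH:2](C)[C@@H:3](c1ccc(F)cc1)[CH:7]=[CH2:9]` lie, and where does that place it among the steps of its class?

Si2-C3 has to be made and Si2-C9 has to be broken. As drawn, from left to right, this step is a 1,3-silyl shift of an allylsilane.

The reactant is an open chain of three carbons, C9, C7 and C3, with the double bond drawn between C7 and C3 and drawn trans. C9 is a methylene carbon joined to Si2 and to C7. C7 carries one hydrogen and stands in the middle of the chain. C3 carries one hydrogen and a para-fluorophenyl group, whose fluorine sits on the ring carbon opposite the one joined to C3. Si2 is the silicon atom of a dimethylsilyl group: it bears two methyl groups and one hydrogen, and its fourth bond goes to C9 in the reactant.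

In the step, Si2 moves from one end of the three-carbon chain to the other, and its two methyl groups and its hydrogen stay on it. Si2-C3 forms as a new bond and Si2-C9 breaks. C9-C7 rises to a double bond, and C7-C3 drops to a single bond. C9 carries two hydrogens on both sides of the arrow, and C7 and C3 carry one each, so the two structures are isomers and the carbon chain stays joined in the same sequence.

The two ends of the chain differ in what they bear. C3, the carbon that receives Si2, is the one with the para-fluorophenyl group. C9, the carbon that gives up Si2, has its two hydrogens and C7 as its neighbours. In the product the double bond stands at the end of the chain, between C9 and C7, and the benzene ring stands on the saturated carbon C3. That carbon now bears four different groups: Si2, a hydrogen, the para-fluorophenyl group and C7. It is a stereocentre, drawn with one defined configuration.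

Energies are electronic, at B3LYP-D3(BJ)/def2-SVP in the gas phase, counted from the minimum at the reactant end of the path; how far a bond has come means the share made of its change in Wiberg bond order between the path's two ends. This step's barrier is 48.3 kcal/mol and its reaction energy +5.7 kcal/mol. The saddle point in numbers: Si2-C3 2.40 Å (bond order 0.23) and Si2-C9 2.46 Å (bond order 0.18). 54%: so far, on the mean, the two forming and breaking bonds have come at the saddle point; over 45 steps of the class, computed alike, the median is 52%, and the middle eight tenths run from 50% to 54%: this step lies at the upper edge of that span, within a point of its end. Halved at the median of their reaction energies, +4.2 kcal/mol, these steps show a median of 51% at the saddle points of the less uphill half and of 53% in the other half: in this class the bonds have come less far at the saddle points of the less uphill steps; this step is of the more uphill half. Its class beside two others computed alike, in the order of their median reaction energies; each gives that median and the median of how far the bonds have come at the saddle points: 279 steps of the kind a 1,3-dipolar cycloaddition of a nitrile imine to an alkene: -56.1 kcal/mol, 23%; 35 steps of the kind a selenoxide syn elimination: -6.7 kcal/mol, 46%; this step's own class, 45 steps: +4.2 kcal/mol, 52%. Of every 100 steps of this step's class 0 have the bond in Si2-C3's place further along at the saddle point, 100 the one in Si2-C9's place, and in 0 the two are level or no call can be made; in this step Si2-C9 is the further along. On a next step of this step's class allow for 2 points to either side of the class's median: eight of ten or more of its steps lie within that; less far the less uphill that next step is.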